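`CO[C:6]1=[C:1](OC(C)C)[CH2:9][S:3](=O)(=O)[CH2:5]1>>CO[C:6]([C:1](OC(C)C)=[CH2:9])=[CH2:5].O=[S:3]=O`

`CO[C:6]1=[C:1](C2CCC2)[CH2:9][S:3](=O)(=O)[CH2:5]1>>CO[C:6]([C:1](C1CCC1)=[CH2:9])=[CH2:5].O=[S:3]=O`

Taken from left to right as drawn, the one reaction is a cheletropic loss of sulfur dioxide from a 3-sulfolene to a diene and so is the other.

The one change between the two structures is the group on C1: an isopropoxy group, joined through its oxygen, in the isopropoxy member, and a cyclobutyl group, joined through a ring carbon, in the cyclobutyl member. The left-hand side of each reaction is a single molecule built on a five-membered ring. The ring runs from C1 through C9, S3, C5 and C6 back to C1, and S3 carries two oxygens. The right-hand side of each reaction consists of two molecules, an open-chain diene and sulfur dioxide. In both members, C9-S3 and C5-S3 break, and the ring is gone. C9-C1 rises to a double bond, C6-C5 rises to a double bond, and C1-C6 drops to a single bond. The diene thus has C9 and C5 as its two methylene ends. On both sides, the changed group stands directly on C1, an atom whose bonds change. C1 is bonded to C9 and C6 on both sides, and on the left-hand side it lies two bonds from S3.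

Which member has the lower, that is the more negative, reaction energy is said only for differences above 1.0 kcal/mol; what is compared throughout is the electronic reaction energy in the gas phase; the structures of reactants and products were optimised once, at B3LYP-D3(BJ)/def2-SVP, and both levels use them; right-hand side less left-hand side, taken between the separate, relaxed molecules of the two sides: that is either member's reaction energy.

The reaction energies at B3LYP/def2-SVP are -6.1 kcal/mol (the isopropoxy member) and -0.6 kcal/mol (the cyclobutyl member); the difference comes to 5.5 kcal/mol, and the lower value belongs to the isopropoxy member.

The isopropoxy member's reaction energy at B3LYP-D3(BJ)/def2-SVP amounts to 2.4 kcal/mol, the cyclobutyl member's to 5.6 kcal/mol; the difference comes to 3.2 kcal/mol, and the lower value belongs to the isopropoxy member.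

On paper, the cyclobutyl member's reaction forwards and the isopropoxy member's backwards add up to an exchange, whose energy is the cyclobutyl member's reaction energy less the isopropoxy member's.

The isopropoxy member's reaction energy shifts by +8.5 kcal/mol between B3LYP/def2-SVP and B3LYP-D3(BJ)/def2-SVP; the cyclobutyl member's shifts by +6.2 kcal/mol; the difference was +5.5 kcal/mol and becomes +3.2 kcal/mol: a change of 2.3 kcal/mol.

For 397 pairs from 293 reactions of the class, signs aside, the median is 7.8 kcal/mol for a reaction energy's shift and 0.3 kcal/mol for a difference's change, and 0.9 kcal/mol bounds the change in eight pairs out of ten; a lower member is named at B3LYP/def2-SVP in 300 pairs; at B3LYP-D3(BJ)/def2-SVP that member stays lower in 284, gives way in none, and the call is too close in 16; that count includes this pair.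

In the case of one more pair from this class, the difference at B3LYP/def2-SVP is kept as the estimate at B3LYP-D3(BJ)/def2-SVP, with 0.9 kcal/mol either way covering eight cases out of ten; the lower member stays the lower in 284 of 300 pairs that can be ranked; the 0.3 kcal/mol of a difference compares with 7.8 kcal/mol for a reaction energy on its own: at least double; agreement between the two settings is counted; the accuracy of either level is a separate matter.

Carried over unchanged, this pair's difference would be off by 2.3 kcal/mol, outside the 0.9 kcal/mol allowed; the ranking is the same both times: the isopropoxy member lies lower at B3LYP/def2-SVP and at B3LYP-D3(BJ)/def2-SVP.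

How often such an estimate holds was counted on some computed cases of the class; for further cases it may hold less often.

B3LYP-D3(BJ)/def2-SVP puts the reaction energies too low: on the same geometries ωB97M-V/def2-TZVP gives +11.2 kcal/mol for the isopropoxy member and +14.7 kcal/mol for the cyclobutyl member.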